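How high is the barrier for `C[NH:7]/[C:2](N)=[CH:5]\[CH:1]=O>>C[NH:7][CH:1]=O.N[C:2]#[CH:5]`, and what does the transition state look like?

The forecaster pictured a fragmentation of one molecule into two at the first look. Let us read the drawing with that picture in mind. C2 carries N7 and an amino group, a double bond joins C2 to C5, and C5 is joined to the aldehyde carbon C1. On the right, N7 is bonded to C1 in `C[NH:7][CH:1]=O`, and a triple bond joins C2 and C5 in `[CH:5]#[C:2]N`. So N7-C1 forms, while C1-C5 and N7-C2 break. These changes run through a ring of four atoms: N7, C2, C5 and C1.

Now follow the forecast, one cost at a time. The forecaster reasoned that the conjugation between the two amino groups and the formyl group would have to be dismantled. It reasoned that the four-membered arrangement would force acute angles. It judged that exchanging a sigma bond across a pi bond would be electronically unfavourable, with the nitrogen lone pair giving only partial relief. Making a triple bond next to an amino group should also cost energy, and the forecaster concluded that the step should be clearly endothermic. From these costs the forecaster inferred a figure for the barrier.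

Next it turned to the lengths. The forecaster expected C1-C5 to stretch a good deal, since carbon-carbon cleavage would be the least assisted event and N7 would already have to engage C1. The forecaster reasoned that N7-C2 would stretch less, since a bond partly double in the reactant should resist lengthening. The forecaster judged that an endothermic step would shift the saddle toward the products, and it concluded that the transition state would be late.

Now let us see what the calculation holds, starting with the climb. The level is B3LYP-D3(BJ)/def2-SVP in the gas phase and the energies are given in electronic energy, unless something else is named; a barrier is counted from the minimum at the reactant end of the path. The calculation gives a 93.1 kcal/mol barrier in electronic energy above the minimum at the reactant end of the path at M06-2X/def2-TZVP//B3LYP-D3(BJ)/def2-SVP in the gas phase. Beside it stands a 92.4 kcal/mol barrier in electronic energy above the minimum at the reactant end of the path at ωB97M-V/def2-TZVP//B3LYP-D3(BJ)/def2-SVP in the gas phase. A third calculation yields a 95.0 kcal/mol barrier in electronic energy above the minimum at the reactant end of the path at B3LYP-D3(BJ)/def2-SVP in the gas phase. The blind forecast of 49.0 kcal/mol for the barrier in electronic energy above the minimum at the reactant end of the path at B3LYP-D3(BJ)/def2-SVP in the gas phase came out 46.0 kcal/mol too low.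

Take the geometry next, one bond at a time. The optimised structures have C1-C5 at 1.42 Å at the reactant end of the path and then C1-C5 at 1.69 Å at the transition state. The forecast of 2.05 Å for C1-C5 came out 0.36 Å too long. Now the bond to the departing nitrogen: the path has N7-C2 at 1.35 Å at the reactant end of the path and then N7-C2 at 2.22 Å at the transition state. The forecast of 1.78 Å for N7-C2 came out 0.44 Å too short. The new bond appears with N7-C1 at 1.54 Å and then N7-C1 at 1.37 Å at the product end of the path.

Lengths alone leave the look of the saddle point open, so we bring in the electrons. Bond orders are Wiberg bond orders in the IAO basis and charges are IAO charges. The structure carries a bond order of 0.83 for N7-C1 at the transition state and a bond order of 0.69 for C1-C5. Beside these stand a bond order of 0.23 for N7-C2 and a bond order of 2.06 for C2-C5. Among the charges, the path has -0.30 e on N7 at the reactant end of the path and then -0.40 e on N7 at the transition state. On the alkene carbon it has -0.38 e on C5 at the reactant end of the path and then -0.19 e on C5 at the transition state.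

Finally, we can ask how far each bond has come. N7-C1 stands at 69% of its change in bond order. C1-C5 stands at 47% of its change in bond order. N7-C2 stands at 82% of its change in bond order. At the transition state, C1-C5 is less advanced than N7-C1, and at the transition state, C1-C5 is less advanced than N7-C2. The three forming and breaking bonds have made 66% of their change in bond order on average at the transition state. The blind forecast that the transition state would be late holds: this is a late transition state.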